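As drawn, `CC(=O)[C:5]([CH:6]=[CH2:4])=[CH2:3].FC(F)[CH:8]=[O:9]>>CC(=O)[C:5]1=[CH:6][CH2:4][C@@H:8](C(F)F)[O:9][CH2:3]1` places an acetyl group on C5 of the diene and a difluoromethyl group on C8 of the aldehyde. The diene `[CH2:4]=[CH:6][C:5](=[CH2:3])C(C)=O` has C5 bonded to C3 and to C6, and its two ends, C3 and C4, are the atoms that meet the aldehyde `[O:9]=[CH:8]C(F)F`. Two bonds form: C4-C8 and C3-O9. In the drawn product, C5-C3 drops to a single bond, C4-C6 drops to a single bond, C8-O9 drops to a single bond, and C6-C5 rises to a double bond. The product `CC(=O)[C:5]1=[CH:6][CH2:4][C@@H:8](C(F)F)[O:9][CH2:3]1` is a six-membered ring. The other member, `[CH2:4]=[CH:6][C:5](=[CH2:3])C`, carries a methyl group on C5 and meets the same aldehyde. The one change stands on an atom that forms no new bond to the partner, next to C3, which gains a bond to O9.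

The forecaster reasoned that the difluoromethyl group pulls density from the carbonyl of the aldehyde. It reasoned that the diene supplies the electrons and that a more electron-rich diene should reach the transition state more easily. A methyl group on C5 should act as a mild donor and raise the diene's donor level. An acetyl group on C5 should do the opposite as a conjugated acceptor. That acetyl group should also give up part of its conjugation on the way to the transition state, at an extra cost in energy. The forecaster concluded that the methyl member would have the lower barrier, and it guessed a figure for the gap between the two.

Throughout, energies are given in electronic energy at ωB97M-V/def2-TZVP//B3LYP-D3(BJ)/def2-SVP in the gas phase and a barrier is counted from the separated molecules, unless something else is named. The members are compared by their exo transition states, and the endo ones are left out. On the direction of the effect, the blind forecast that the methyl member would have the lower barrier does not hold: the barrier in electronic energy above the separated molecules at ωB97M-V/def2-TZVP//B3LYP-D3(BJ)/def2-SVP in the gas phase for the acetyl member, 15.1 kcal/mol, is lower than that for the methyl member, 21.3 kcal/mol. The blind forecast of 4.0 kcal/mol for the gap by which the methyl member would lie below the other, both barriers taken in electronic energy above the separated molecules at ωB97M-V/def2-TZVP//B3LYP-D3(BJ)/def2-SVP in the gas phase, came out 10.2 kcal/mol too large. In the calculation, the barrier in electronic energy above the separated molecules at ωB97M-V/def2-TZVP//B3LYP-D3(BJ)/def2-SVP in the gas phase of the acetyl member lies 6.2 kcal/mol below that of the methyl member.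

The transition states come next, and the bond orders are of Wiberg's kind, in the IAO basis, at B3LYP-D3(BJ)/def2-SVP. C3 is the diene end bonded to C5. The bond to ask about is C3-O9, and then C4-C8 at the other end of the diene. The two members are about the same in the mean share of their change in bond order that the two forming bonds have made, the share of its change in bond order that C4-C8 has made and the share of its change in bond order that C3-O9 has made, all at the transition state. The transition state is early in both members. How evenly the two forming bonds change is a separate question: the synchronicity at the transition state of the acetyl member, 0.92, is larger than that at the transition state of the methyl member, 0.85. Turning to where the step ends, the reaction energy in electronic energy between the separate, relaxed molecules of the two sides at ωB97M-V/def2-TZVP//B3LYP-D3(BJ)/def2-SVP in the gas phase for the methyl member, -34.4 kcal/mol, is higher than that for the acetyl member, -39.0 kcal/mol. For the level that supplied the geometries, the barrier in electronic energy above the separated molecules at B3LYP-D3(BJ)/def2-SVP in the gas phase for the methyl member, 14.2 kcal/mol, is higher than that for the acetyl member, 8.5 kcal/mol.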